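Which groups stand on the reacting atoms of `Brc1ccc([C:6]([CH2:4][O:1][CH:3]=[CH2:9])=[CH2:5])cc1>>Brc1ccc([C:6](=[CH2:4])[CH2:5][CH2:9][CH:3]=[O:1])cc1`? The left side is an allyl vinyl ether. Oxygen O1 has two carbon neighbours. One is C3, a vinyl carbon with a single hydrogen, whose double bond runs to the methylene end C9. The other is the methylene C4, which is bonded to C6. C6 carries a double bond to the methylene end C5 and also bears the aryl group, a benzene ring with a bromine atom opposite the point of attachment. That ring and its bromine bear no labels.

What does the right side look like? O1 is now bonded to C3 alone, as the oxygen of an aldehyde group. C4 has become a methylene end, doubly bonded to C6, and the aryl group stands on C6 on both sides of the arrow. C5 and C9 are now two methylene groups in a chain that runs from C6 to C3.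

Which bonds must change to get there? O1-C4 breaks and C9-C5 forms, so one carbon-oxygen bond is lost and a new carbon-carbon bond joins the two methylene ends. C3-O1 rises to a double bond and C9-C3 drops to a single bond. On the other side of the chain, C4-C6 rises to a double bond and C6-C5 drops to a single bond.

How are these atoms arranged at the saddle point? In this step the reacting atoms form a ring of six atoms at the transition state, and the shape of that ring is a boat. Going round it, one passes O1, C3, C9, C5, C6 and C4, and C4 closes the ring on O1.

How high does this saddle point stand? Each number in a solvent rests on single points at the gas-phase geometries, in electronic energy at B3LYP-D3(BJ)/def2-SVP, and is set against the gas phase; the barrier is counted from the minimum at the reactant end of the path; up to 0.5 kcal/mol counts as about the same. The calculation finds a barrier of 29.4 kcal/mol in the gas phase.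

Acetonitrile lowers the barrier by 0.7 kcal/mol in the conductor-like model and lowers it by 0.8 kcal/mol in SMD. Toluene lowers the barrier by 0.4 kcal/mol in the conductor-like model and lowers it by 0.8 kcal/mol in SMD: the first counts as about the same as in the gas phase. Between the two solvents in the conductor-like model the barrier differs by 0.3 kcal/mol, which counts as about the same.

Charges are IAO charges. The labelled atoms are O1, C3, C9, C5, C6 and C4 of the chain as drawn, and at them O1-C4 breaks, C9-C5 forms, C3-O1 rises to a double bond, C4-C6 rises to a double bond, C9-C3 drops to a single bond and C6-C5 drops to a single bond. Signs aside, the labelled atoms bear 0.11 e more charge at the transition state than at the reactant end of the path. Of every 100 steps computed alike whose labelled atoms bear over 0.10 e more charge, signs aside, at the transition state, acetonitrile in the conductor-like model lowers the barrier in 73, leaves it about the same in 20 and raises it in 7: this step is one of the 73 with the lower barrier; in SMD acetonitrile lowers this step's barrier.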